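`C[C:4](C)=[S+:5][O-:2].CC(C)[C:1]#[C:9]C`

C4 of the sulfine carries two methyl groups and is doubly bonded to S5, which bears O2; S5 has the formal positive charge and O2 the formal negative charge. In the alkyne, C1 bears an isopropyl group and C9 a methyl group. The reaction as drawn is `C[C:4](C)=[S+:5][O-:2].CC(C)[C:1]#[C:9]C>>CC(C)[C:1]1=[C:9](C)[O:2][S:5][C:4]1(C)C`. As drawn, from left to right, this step is a 1,3-dipolar cycloaddition of a sulfine (a thiocarbonyl oxide) to an alkyne. Two bonds form, C4-C1 and O2-C9. C4-S5 drops to a single bond, and the triple bond C1-C9 becomes a double bond. The product holds a five-membered ring.

The forecaster reasoned that the new bond at C4 would push the barrier up, since C4 would have to become a saturated carbon beside the isopropyl group on C1. It reasoned that the dialkyl alkyne would offer no strong donor-acceptor pairing to lower the barrier. It thought that the oxygen end of the sulfine would be only modestly nucleophilic. It judged that the linear alkyne framework would have to distort during bond formation. The forecaster reasoned that converting the triple bond into a ring double bond plus two new sigma bonds would be strongly downhill. It judged that the lost dipole stabilization and the weak sulfur-oxygen single bond in the ring would work against this. It thought that eclipsing between the methyl groups on C4 and the isopropyl group on C1 would cost some energy as well.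

How high is the saddle point? Unless something else is named, an energy here is an electronic energy at ωB97M-V/def2-TZVP on geometries from B3LYP-D3(BJ)/def2-SVP in the gas phase, and a barrier is counted from the separated molecules. The calculation finds a barrier of 24.8 kcal/mol in electronic energy above the separated molecules at ωB97M-V/def2-TZVP//B3LYP-D3(BJ)/def2-SVP in the gas phase. The blind forecast of 24.0 kcal/mol for the barrier in electronic energy above the separated molecules at ωB97M-V/def2-TZVP//B3LYP-D3(BJ)/def2-SVP in the gas phase came out 0.8 kcal/mol too low, which counts as a hit.

Zero-point energy comes in next, giving a barrier of 26.2 kcal/mol in electronic energy with zero-point energy above the separated molecules at ωB97M-V/def2-TZVP//B3LYP-D3(BJ)/def2-SVP in the gas phase. Enthalpy brings a barrier of 25.3 kcal/mol in enthalpy above the separated molecules at ωB97M-V/def2-TZVP//B3LYP-D3(BJ)/def2-SVP in the gas phase. The step to free energy yields a barrier of 40.6 kcal/mol in free energy (harmonic, 1 atm) above the separated molecules at ωB97M-V/def2-TZVP//B3LYP-D3(BJ)/def2-SVP in the gas phase. The treatment of low modes after Grimme places each vibration's entropy between that of a harmonic oscillator and that of a free rotor, the closer to the rotor the softer the vibration, and it leaves zero-point energy and enthalpy harmonic. This treatment gives a barrier of 40.5 kcal/mol in free energy (low modes after Grimme, 1 atm) above the separated molecules at ωB97M-V/def2-TZVP//B3LYP-D3(BJ)/def2-SVP in the gas phase. Moving the standard state gives a barrier of 38.7 kcal/mol in free energy (harmonic, 1 M) above the separated molecules at ωB97M-V/def2-TZVP//B3LYP-D3(BJ)/def2-SVP in the gas phase. With the low modes treated after Grimme as well, the saddle point stands at a barrier of 38.6 kcal/mol in free energy (low modes after Grimme, 1 M) above the separated molecules at ωB97M-V/def2-TZVP//B3LYP-D3(BJ)/def2-SVP in the gas phase.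

The same geometries can be carried to other levels. On these structures, the barrier in electronic energy above the separated molecules in the gas phase, always with the saddle point and the minima on both sides as optimised at B3LYP-D3(BJ)/def2-SVP, comes to 15.2 kcal/mol at B3LYP-D3(BJ)/def2-SVP, 25.9 kcal/mol at M06-2X/def2-TZVP, 22.5 kcal/mol at PBE0-D3(BJ)/def2-TZVP, 27.9 kcal/mol at ωB97X-D/def2-TZVP and 24.8 kcal/mol at ωB97M-V/def2-TZVP. Set against the geometry's own level, in electronic energy in the gas phase, the change from B3LYP-D3(BJ)/def2-SVP to M06-2X/def2-TZVP//B3LYP-D3(BJ)/def2-SVP raises the barrier, counted from the separated molecules, by 10.7 kcal/mol. In a second comparison of this kind, in electronic energy in the gas phase, the change from B3LYP-D3(BJ)/def2-SVP to PBE0-D3(BJ)/def2-TZVP//B3LYP-D3(BJ)/def2-SVP raises the barrier, counted from the separated molecules, by 7.3 kcal/mol. The third comparison runs alike: in electronic energy in the gas phase, the change from B3LYP-D3(BJ)/def2-SVP to ωB97X-D/def2-TZVP//B3LYP-D3(BJ)/def2-SVP raises the barrier, counted from the separated molecules, by 12.7 kcal/mol.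

Where does the step lead? The path ends with a -38.9 kcal/mol reaction energy in electronic energy between the minima at the two ends of the path at ωB97M-V/def2-TZVP//B3LYP-D3(BJ)/def2-SVP in the gas phase. The geometry's own level gives a -46.1 kcal/mol reaction energy in electronic energy between the minima at the two ends of the path at B3LYP-D3(BJ)/def2-SVP in the gas phase. The two sides show a -44.5 kcal/mol reaction energy in electronic energy between the separate, relaxed molecules of the two sides at ωB97M-V/def2-TZVP//B3LYP-D3(BJ)/def2-SVP in the gas phase. Concerning the energy of reaction, the blind forecast of -33.0 kcal/mol for the reaction energy in electronic energy between the separate, relaxed molecules of the two sides at ωB97M-V/def2-TZVP//B3LYP-D3(BJ)/def2-SVP in the gas phase came out 11.5 kcal/mol too high.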